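Two substituents stand on the four-membered ring of `O=[C:7]1[CH:9]=[C:1](OC(F)(F)F)[C@H:6]1F`: a fluorine and a trifluoromethoxy group. The fluorine is on C6, the saturated ring carbon, which also bears one hydrogen and is bonded to the carbonyl carbon C7. The trifluoromethoxy group is on C1, the neighbour of C6, and C1 is doubly bonded to C9. The step under discussion is `O=[C:7]1[CH:9]=[C:1](OC(F)(F)F)[C@H:6]1F>>O=[C:7]=[CH:9]/[C:1](OC(F)(F)F)=[CH:6]\F`. As drawn, from left to right, this step is an electrocyclic ring opening of a cyclobutenone to a vinylketene. C7-C6 breaks, C7-C9 rises to a double bond, C1-C6 rises to a double bond, and C9-C1 drops to a single bond. One bond breaks, and none forms between atoms previously apart.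

The forecaster reasoned that the cost should depend on how far C7-C6 must stretch. It reasoned that the fluorine on C6 would rotate inward, which should add a penalty to the barrier. The forecaster judged that the trifluoromethoxy group on C1 would shift the barrier only slightly. The forecaster expected the product to lie above the reactant, since a ketene should be a high-energy group.

How high does the calculation place the saddle point? The barrier of one saddle point can be quoted as several numbers, each correct for its own convention. Energies are given in electronic energy at ωB97M-V/def2-TZVP//B3LYP-D3(BJ)/def2-SVP in the gas phase, unless something else is named, and a barrier is counted from the reactant at its lowest located minimum. On that convention, the calculation arrives at a barrier in electronic energy above the reactant at its lowest located minimum at ωB97M-V/def2-TZVP//B3LYP-D3(BJ)/def2-SVP in the gas phase that comes to 34.5 kcal/mol. The blind forecast of 33.0 kcal/mol for the barrier in electronic energy above the reactant at its lowest located minimum at ωB97M-V/def2-TZVP//B3LYP-D3(BJ)/def2-SVP in the gas phase lies 1.5 kcal/mol under the calculated value and counts as a hit.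

A second zero is available for this one-molecule step, and from it the count gives a barrier in electronic energy above the minimum at the reactant end of the path at ωB97M-V/def2-TZVP//B3LYP-D3(BJ)/def2-SVP in the gas phase that comes to 34.5 kcal/mol.

The next variation leaves the structures untouched and changes only the method of the energy. With the saddle point and the minima on both sides kept as optimised at B3LYP-D3(BJ)/def2-SVP, the barrier in electronic energy above the reactant at its lowest located minimum in the gas phase comes to 30.5 kcal/mol at B3LYP-D3(BJ)/def2-SVP, 30.0 kcal/mol at B3LYP-D3(BJ)/def2-TZVP, 34.5 kcal/mol at M06-2X/6-31G(d), 35.3 kcal/mol at ωB97X-D/def2-TZVP and 34.5 kcal/mol at ωB97M-V/def2-TZVP. Three of these values can then be set against the value at the level of the geometry. Going from B3LYP-D3(BJ)/def2-SVP to B3LYP-D3(BJ)/def2-TZVP//B3LYP-D3(BJ)/def2-SVP, in electronic energy in the gas phase, moves the barrier, counted from the reactant at its lowest located minimum, by 0.5 kcal/mol, which counts as about the same. Likewise, going from B3LYP-D3(BJ)/def2-SVP to M06-2X/6-31G(d)//B3LYP-D3(BJ)/def2-SVP, in electronic energy in the gas phase, raises the barrier, counted from the reactant at its lowest located minimum, by 4.0 kcal/mol. In the same comparison, going from B3LYP-D3(BJ)/def2-SVP to ωB97X-D/def2-TZVP//B3LYP-D3(BJ)/def2-SVP, in electronic energy in the gas phase, raises the barrier, counted from the reactant at its lowest located minimum, by 4.8 kcal/mol.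

Four further shifts close the account of the barrier. Going from the gas phase to a conductor-like polarizable continuum model of toluene at B3LYP-D3(BJ)/def2-SVP, in electronic energy, raises the barrier, counted from the reactant at its lowest located minimum, by 1.1 kcal/mol, and going from the gas phase to the SMD (solvation model based on density) continuum model of toluene at B3LYP-D3(BJ)/def2-SVP, in electronic energy, raises the barrier, counted from the reactant at its lowest located minimum, by 1.8 kcal/mol. For the second solvent, going from the gas phase to a conductor-like polarizable continuum model of acetonitrile at B3LYP-D3(BJ)/def2-SVP, in electronic energy, raises the barrier, counted from the reactant at its lowest located minimum, by 2.0 kcal/mol, and going from the gas phase to the SMD (solvation model based on density) continuum model of acetonitrile at B3LYP-D3(BJ)/def2-SVP, in electronic energy, raises the barrier, counted from the reactant at its lowest located minimum, by 2.8 kcal/mol.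

The step leads to `O=C=C/C(=C\F)OC(F)(F)F`. The path closes on a reaction energy in electronic energy between the minima at the two ends of the path at ωB97M-V/def2-TZVP//B3LYP-D3(BJ)/def2-SVP in the gas phase that comes to 1.8 kcal/mol. The geometry's own method has a reaction energy in electronic energy between the minima at the two ends of the path at B3LYP-D3(BJ)/def2-SVP in the gas phase that comes to -2.6 kcal/mol. A further count yields a reaction energy in electronic energy between the separate, relaxed molecules of the two sides at ωB97M-V/def2-TZVP//B3LYP-D3(BJ)/def2-SVP in the gas phase that comes to 1.6 kcal/mol. The blind forecast of 8.0 kcal/mol for the reaction energy in electronic energy between the separate, relaxed molecules of the two sides at ωB97M-V/def2-TZVP//B3LYP-D3(BJ)/def2-SVP in the gas phase lies 6.4 kcal/mol over the calculated value.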